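How high is the barrier of the step `[C@@H]12[C@H](O)[C@H]([C@H]([C@@H](O)[C@@H]1OCO2)NC(C1CCc2cc(OC[CH:7]=[CH2:8])c(O)cc2C=1)=O)O.[C:1](C1CCCCC1)#[N+:6][O-:9]>>[C@@H]12[C@@H](OCO1)[C@H](O)[C@@H]([C@@H]([C@H]2O)O)NC(=O)C1CCc2cc(c(cc2C=1)O)OC[C@H:7]1[CH2:8][C:1](C2CCCCC2)=[N:6][O:9]1`, and how long are the forming bonds C8-C1 and C7-O9 in the transition state?

The forecaster thought that the nitrile oxide would add across the terminal alkene in a single step. The forecaster had the drawings, the bonds that change, the method and what was asked, but no number. The forecaster judged that the alkene was unactivated. It reasoned that the linear dipole would have to bend at C1 and N6, and that this bending should be the main cost in the barrier. The forecaster argued that a high-energy dipole and a very exothermic reaction should give an early transition state with long forming bonds.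

The forecaster reasoned that the terminal C8 should be open to attack, and that the cyclohexyl group should only slightly slow the approach at C1. It expected C8-C1 to be the shorter of the two forming bonds. The forecaster thought that the carbon end of the dipole should overlap better with the alkene terminus. It also reasoned that the substituent on C7 should obstruct the approach of oxygen, and that C7-O9 should therefore be the longer contact.

For the barrier, the forecaster reasoned from simple nitrile oxides with terminal alkenes. It argued that the large, polarizable substrate should add dispersion attraction at the transition state, and that a gas-phase reference would count this attraction in full. The forecaster concluded that the barrier should sit slightly below that of the simple pairs.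

In kind, the step is a cycloaddition of a nitrile oxide to a terminal alkene.

In the reactants, C7 and C8 are the alkene carbons of the allyl ether, C8 being the terminal one, and C1 carries the cyclohexyl group. The bonds C8-C1 and C7-O9 form. The product holds a new five-membered ring.

The neural network potential OrbMol v2 supplied both geometries and energies. The potential aims to copy ωB97M-V/def2-TZVPD. Geometries and energies both carry a correction from a small network taught on like steps at the potential's target DFT level.

Barriers are counted from the separated molecules, in gas-phase electronic energy.

The step has a 10.9 kcal/mol barrier. The barrier is that of one starting conformer.

The blind forecast of 11.0 kcal/mol for the barrier turned out 0.1 kcal/mol too high.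

Over the whole step the computation returns a reaction energy that comes to -49.2 kcal/mol between the isolated, relaxed molecules of the two sides.

Now the structure of the saddle point. Charges and Wiberg bond orders are from GFN2-xTB.

Among the bonds that give up order, the computed structure has a bond order of 1.68 for C8-C7 at the transition state, a bond order of 2.10 for C1-N6 and a bond order of 1.36 for N6-O9. The two forming bonds carry a bond order of 0.28 for C8-C1 and a bond order of 0.20 for C7-O9.

In the product, the new bonds have C8-C1 of length 1.51 Å at the end of the path and a C7-O9 distance of 1.44 Å at the product end of the path.

The computed saddle point shows C8-C1 measuring 2.13 Å at the transition state.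

The guess of 2.25 Å for C8-C1 came out 0.12 Å too long.

The carbon-oxygen contact stands at a C7-O9 distance of 2.30 Å at the saddle.

The forecast of 2.45 Å for C7-O9 lay 0.15 Å too long.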